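The two structures differ in one group. `CC[C@H:4](COC(C)=O)[C:8](=O)[N:5]=[N+:3]=[N-:6]` carries an acetoxymethyl group on C4, and `CC[CH:4](CC)[C:8](=O)[N:5]=[N+:3]=[N-:6]` carries an ethyl group at that position. The rest of the two molecules is shared: an ethyl group and a hydrogen also sit on C4, and C8 is bonded to C4, to a doubly bonded oxygen and to the azide chain N5, N3, N6. The reaction of the acetoxymethyl member is `CC[C@H:4](COC(C)=O)[C:8](=O)[N:5]=[N+:3]=[N-:6]>>CC[C@H:4](COC(C)=O)[N:5]=[C:8]=O.[N:3]#[N:6]`, and the drawn structures of the ethyl member call for the same bond changes. C4-N5 forms, C4-C8 breaks and N5-N3 breaks, while C8-N5 rises to a double bond and the pair N3, N6 leaves as dinitrogen. The varied group therefore stands directly on a reacting atom: C4 is the carbon that moves from C8 to N5, and it carries the group with it.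

What does the exchange of this group do to the barrier? What does each transition state look like, bond by bond? And where does each member end?

The barrier comes first, and its energy needs a convention: the level is ωB97M-V/def2-TZVP//B3LYP-D3(BJ)/def2-SVP in the gas phase and the energies are given in electronic energy, unless something else is named; a barrier is counted from the reactant at its lowest located minimum. For the exchange on C4, going from the acetoxymethyl member to the ethyl member lowers the barrier in electronic energy above the reactant at its lowest located minimum at ωB97M-V/def2-TZVP//B3LYP-D3(BJ)/def2-SVP in the gas phase by 1.6 kcal/mol, from 27.2 kcal/mol to 25.6 kcal/mol.

Now the transition states, where the bond orders are of Wiberg's kind, in the IAO basis, at B3LYP-D3(BJ)/def2-SVP. Which bonds have moved on, and which have stayed behind, in each member? Start with C4-N5, the new bond at the atom that carries the group. At the transition state of the acetoxymethyl member, C4-N5 is less advanced than N5-N3, and at the transition state of the ethyl member, C4-N5 is less advanced than N5-N3. Then comes C4-C8, the other bond at that atom. At the transition state of the acetoxymethyl member, N5-N3 is further along than C4-C8, and at the transition state of the ethyl member, N5-N3 is further along than C4-C8. N5-N3, the bond that stands in all four of these statements, is the one whose cleavage sets N3 and N6 free as dinitrogen.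

How far has each bond come, and how evenly do the three change, when the two members are set side by side? The two members are about the same in the mean share of their change in bond order that the three forming and breaking bonds have made, the share of its change in bond order that C4-N5 has made, the share of its change in bond order that C4-C8 has made, the share of its change in bond order that N5-N3 has made and the synchronicity, all at the transition state. And where on the path does this point lie? The transition state is early in both members.

At the end of the step stand `CC[C@H:4](COC(C)=O)[N:5]=[C:8]=O` and `CC[CH:4](CC)[N:5]=[C:8]=O`, each with dinitrogen, and the group on C4 is still the one difference between them. For the whole step, the reaction energy in electronic energy between the separate, relaxed molecules of the two sides at ωB97M-V/def2-TZVP//B3LYP-D3(BJ)/def2-SVP in the gas phase for the acetoxymethyl member, -54.2 kcal/mol, and that for the ethyl member, -54.0 kcal/mol, are about the same.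

The two barriers also come out of the calculation that supplied the geometries, and there the barrier in electronic energy above the reactant at its lowest located minimum at B3LYP-D3(BJ)/def2-SVP in the gas phase for the ethyl member, 33.4 kcal/mol, is lower than that for the acetoxymethyl member, 35.2 kcal/mol.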